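Reaction as drawn: `C12=C(C)C(=O)N[C@@H]1C[C@](C)(C=C)[C@H](C2)[C:1](=[CH2:7])C(=O)OC.C[C:3](C)C>>C([C@]1(C[C@@H]2C(=C(C)C(=O)N2)C[C@@H]1[C:1]([CH2:7][C:3](C)(C)C)C(OC)=O)C)=C`. C1 carries the ester group and a ring carbon bearing one hydrogen. The next ring carbon holds a methyl and a vinyl group. That ring has six atoms and is fused to a five-membered lactam. C7 is a methylene end with two hydrogens. C3 is the radical centre of the tert-butyl radical and bears three methyl groups. The step is an attack of a carbon radical on the methylene carbon of an alkene that bears a carbonyl group. One bond forms, C7-C3, and no bond is drawn as breaking. C1-C7 falls to a single bond, and the product is drawn with its radical centre on C1, beside the ester group.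

Open questions for later me: how far apart are C7 and C3 at the transition state? What length does C1-C7 have there, next to its lengths in the substrate and the product? How large is the barrier, and what is the reaction energy?

For the new bond, the optimised structures have a C7-C3 distance of 2.36 Å at the saddle point and a C7-C3 distance of 1.56 Å at the path's end. For the alkene bond, the three pictures have C1-C7 at 1.33 Å at the path's start, a C1-C7 distance of 1.35 Å in the transition state and a C1-C7 distance of 1.49 Å in the path's last minimum.

Now the energies: the zero is the two partners' complex, in gas-phase electronic energy. A neural network potential named OrbMol v2 gave coordinates and energies. For the addition of the tert-butyl radical to the substrate, the calculation yields a 1.5 kcal/mol barrier. The step as a whole comes out at a reaction energy of -28.3 kcal/mol, from one end of the path to the other. The barrier is counted from one conformer and arrangement of the partners, and a lower one may exist. The potential stands in for ωB97M-V/def2-TZVPD.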